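Read off the drawing `O=c1o[cH:4][cH:3][cH:5][cH:1]1.c1cc([CH:2]=[CH2:6])ccn1>>O=C1O[C@H:4]2[CH:3]=[CH:5][C@@H:1]1[C@H:2](c1ccncc1)[CH2:6]2`, the groups at the reacting atoms are plain: in `O=c1cccco1` C4 carries the ring oxygen and C1 stands next to the carbonyl carbon, while in `C=Cc1ccncc1` C2 carries a pyridine ring, joined through the ring carbon opposite the nitrogen, and C6 is a methylene end.

The step drawn here, read from left to right, is a Diels-Alder reaction of a 2-pyrone with an alkene.

The six-membered ring of the first molecule is made up of the carbonyl carbon, the ring oxygen and the four carbons C4, C3, C5 and C1, with double bonds drawn at C3-C4 and C1-C5. The second molecule brings its double bond at C2-C6. The product side is the single molecule `O=C1O[C@H:4]2[CH:3]=[CH:5][C@@H:1]1[C@H:2](c1ccncc1)[CH2:6]2`, in which two new bonds stand: C1-C2 forms between the carbon beside the carbonyl group and the carbon bearing the pyridine ring, and C4-C6 forms between the carbon bearing the ring oxygen and the methylene end. No pair of atoms bonded on the reactant side comes apart. C3-C4 drops to a single bond, C1-C5 drops to a single bond, and C2-C6 drops to a single bond, while C5-C3 rises to a double bond. In the product, C1, C2 and C4 each carry one hydrogen and C6 carries two, and the drawing gives a defined configuration at C1, C2 and C4. Three bridges of two atoms each now link C1 and C4: C5 with C3, C2 with C6, and the carbonyl carbon with the ring oxygen.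

All energies are electronic energies in the gas phase; the geometries come from B3LYP-D3(BJ)/def2-SVP and stay the same at both levels; each reaction energy is taken between the separate, relaxed molecules of the two sides. For this step the calculation gives a reaction energy of -13.6 kcal/mol at B3LYP/def2-SVP and of -23.4 kcal/mol at B3LYP-D3(BJ)/def2-SVP; the shift is -9.8 kcal/mol. Over 317 counted steps of this class, shifts run from -12.2 kcal/mol to -8.8 kcal/mol in eight cases of ten, with a median of -10.4 kcal/mol; this step, one of those counted, lies inside that span. On a further step of the class, the estimate of the reaction energy at B3LYP-D3(BJ)/def2-SVP is the value at B3LYP/def2-SVP less 10.4 kcal/mol, give or take 1.8 kcal/mol, as far as that span reaches from the median; it is the shift's spread that the margin measures: how near either level comes to the true value is another matter. This step by the rule: -13.6 kcal/mol less 10.4 kcal/mol comes to -24.0 kcal/mol; at B3LYP-D3(BJ)/def2-SVP the calculation gives -23.4 kcal/mol, 0.6 kcal/mol away, inside the margin.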